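`[CoH:3]<-1(<-[C-:5]#[O+])(<-[CH:6](COc2ccnc(CSc3nc4ccccc4[nH]3)c2C)=[CH2:1]1)(<-[C-]#[O+])<-[P:4](C)(C)C`

The organic partner is a terminal alkene, held side-on by Co3 through C1 and C6, and C6 carries an ether arm ending in a pyridine ring that bears a benzimidazole through a thioether link. You asked what this alkene does with the hydrogen on cobalt, and the drawing gives the answer: `[CoH:3]<-1(<-[C-:5]#[O+])(<-[CH:6](COc2ccnc(CSc3nc4ccccc4[nH]3)c2C)=[CH2:1]1)(<-[C-]#[O+])<-[P:4](C)(C)C>>[Co:3](<-[P:4](C)(C)C)(<-[C-]#[O+])(<-[C-:5]#[O+])[C@@H:6](COc1ccnc(CSc2nc3ccccc3[nH]2)c1C)[CH3:1]`. As drawn, the step is an insertion of an alkene into a cobalt-hydrogen bond that gives the branched alkyl. In the starting complex Co3 carries trimethylphosphine and two carbon monoxide ligands. H3 is bonded directly to Co3 in the starting complex. At the start P4 stands beside H3 on Co3, and at the end it still stands beside H3. The source of the structures and energies is the neural network potential OrbMol v2; OrbMol v2 aims to copy ωB97M-V/def2-TZVPD, and a small network taught at that level on similar steps corrected energies and geometries alike. C1-H3 forms, and Co3-H3 and Co3-C1 pass into an agostic contact. It is not drawn, but at the end H3 and C1 are still held by Co3, an agostic contact. At the end of the drawing, C6 has a single bond to Co3 and C1 has become a methyl group.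

The forecaster had the drawing, the kind of step, the method and a note on the starting form, but no number. The forecaster reasoned that the alkene lay across the cobalt-hydrogen bond and had to turn a long way before C1 could reach H3. It judged that this turning gave up part of the back-donation from cobalt, which the carbonyls had thinned and the phosphine had enriched, and that this loss supplied much of the barrier. It reasoned that the hydrogen transfer itself came easily, through a compact arrangement of cobalt, hydrogen and the alkene carbons, and that the small phosphine beside H3 added only mild crowding while making the hydrogen a little more willing to move. It expected some strain from the ether arm on C6, which ends up on cobalt, and treated the remote heteroaromatic groups as spectators. It judged the step to be almost thermoneutral and slightly downhill, weighing a strong cobalt-carbon bond, a new carbon-hydrogen bond and an agostic contact against a crowded branched alkyl. It pictured a saddle point that was early in hydrogen transfer but tight, with the hydrogen still firmly attached to the metal.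

Now for what the calculation found. Counting starts at the first minimum, with gas-phase electronic energy. The step requires a climb of 13.2 kcal/mol to the saddle point. One initial conformer stands behind the barrier. For the barrier the guess came to 10.0 kcal/mol, 3.2 kcal/mol too low. The step ends 1.3 kcal/mol above its start, and the saddle point then stands as an activation barrier of 11.9 kcal/mol for the way back. For end minus start the guess was -2.0 kcal/mol, 3.3 kcal/mol too low. Zero-point energy is not part of the electronic energies, and a hydrogen moves in this step.

How far has H3 travelled toward C1? At the saddle point C1-H3 is 1.64 Å, in the product form 1.16 Å. For C1-H3 at the saddle the guess was 1.68 Å, 0.04 Å too long. What does H3 keep with the metal along the way? Co3-H3 moves from 1.47 Å in the reactant form to 1.49 Å at the transition state and to 1.77 Å in the product form. The guess of 1.52 Å for Co3-H3 at the transition state came out 0.03 Å too long. How does C1 let go of the metal? Co3-C1 is 2.03 Å in the reactant form, 2.07 Å in the transition structure and 2.22 Å in the product form. What happens between the alkene carbons? At the saddle point C6-C1 reads 1.42 Å; it is 1.41 Å in the reactant form and 1.50 Å in the product form. What about the carbon that stays on the metal? Co3-C6 passes from 2.03 Å at the transition state to 1.96 Å in the product form. And the carbonyl carbon labelled C5? Co3-C5 runs from 1.80 Å through 1.78 Å at the saddle point to 1.76 Å. Two angles describe the saddle point: the angle C6-Co3-H3 measures 84° in the transition state, and the angle Co3-H3-C1 is 83° in the transition structure. The alkene starts turned across the bond from Co3 to H3 and has not fully lined up at the saddle point.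

Keep the scope of this picture in mind. All three points were treated with paired spins, as a singlet. One arrangement of the ligands was computed. No other reactive group of the molecule was tested. Which carbon ends on cobalt was set by the drawing and not found by the calculation.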